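Start with `C=[CH:6][O:7][N:4](O)[O:3]C`. N4 sits at the centre and carries three oxygen atoms: the oxygen of a hydroxyl group, O3 with its methyl group, and O7, which ties the nitrogen to C6. C6 is one end of a vinyl group, with a terminal methylene carbon as its neighbour. The products are `C=[CH:6][O:3]C` and `O[N:4]=[O:7]`. Reading one side against the other, C6-O3 forms, C6-O7 breaks and N4-O3 breaks. As drawn, N4-O7 rises to a double bond. The methoxy group therefore changes places with O7 on the vinyl carbon, and the reacting atoms C6, O7, N4 and O3 make up a ring of four atoms at the transition state.

What would one expect from the drawing alone? The forecaster judged N4-O3 to be the weakest bond of the reactant, since the nitrogen carries three single bonds to oxygen and their lone pairs should repel each other, but it was mistaken in that ranking: N4-O7, whose cleavage would give a resonance-stabilised vinyloxy radical, is weaker still. It reasoned that C6-O7 would be harder to break, since that bond joins oxygen to a vinyl carbon next to a double bond. The forecaster therefore expected N4-O3 to stretch before C6-O7 gave way. It pictured a path in two stages through a single transition state, with nitrogen-oxygen cleavage expected in the opening stage and the carbon-oxygen exchange expected to come afterwards. On the cost, the forecaster thought that a four-centre shift should be expensive, but that the weak nitrogen-oxygen bonds and the new double bond on nitrogen would bring the price down. It expected heat release to pull the transition state toward the reactant side, and it expected the exchange at carbon to keep it near the middle, so its guess was a central transition state.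

Now along the computed path, from the reactant end. Two conventions apply throughout: the level is B3LYP-D3(BJ)/def2-SVP in the gas phase and the energies are given in electronic energy, unless something else is named; a barrier is counted from the minimum at the reactant end of the path, and bond orders are Wiberg bond orders in the IAO basis. The thing to look at near the start is how distant O3 still is from C6 while its bond to nitrogen stands: 2% into the stretch of the path in which the bonds change, the electronic energy at B3LYP-D3(BJ)/def2-SVP in the gas phase stands at 17.6 kcal/mol above the minimum at the reactant end of the path; C6-O3 is 2.25 Å long (bond order 0.04), C6-O7 is 1.38 Å long (0.99), N4-O3 is 1.51 Å long (0.89).

From there the eye goes to the top of the profile. The calculation gives a barrier of 54.0 kcal/mol in electronic energy above the minimum at the reactant end of the path at B3LYP-D3(BJ)/def2-SVP in the gas phase. A single-point check on the same geometries returns a barrier of 60.0 kcal/mol in electronic energy above the minimum at the reactant end of the path at ωB97M-V/def2-TZVP//B3LYP-D3(BJ)/def2-SVP in the gas phase. Against that height, the blind forecast of 35.0 kcal/mol for the barrier in electronic energy above the minimum at the reactant end of the path at B3LYP-D3(BJ)/def2-SVP in the gas phase was 19.0 kcal/mol too low.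

Where along the bond changes does this top lie? The blind forecast that the transition state would be central holds: judged by how far the bond changes have come, the transition state is central.

Do the three bonds take turns? As for the sequence, the forecast that N4-O3 would change before C6-O7 along the path stays open: the calculation does not settle it. On the shape of the path, the forecast that the path would run in two stages does not hold: along the path the bonds change in one stage.

What remains is the product end, where the question is whether the methoxy oxygen has settled on the vinyl carbon and how the two old bonds stand: 99% into the stretch of the path in which the bonds change, the electronic energy at B3LYP-D3(BJ)/def2-SVP in the gas phase stands at 5.5 kcal/mol below the minimum at the reactant end of the path; C6-O3 is 1.39 Å long (bond order 1.01), C6-O7 is 2.12 Å long (0.08), N4-O3 is 2.15 Å long (0.07).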